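`O=[C:7]1[CH:6]=[C:9](c2ccccc2)[C@@H:4]1Oc1ccccc1`

Of the bonds among C7, C6, C9 and C4, which have to be made and which broken in `O=[C:7]1[CH:6]=[C:9](c2ccccc2)[C@@H:4]1Oc1ccccc1>>O=[C:7]=[CH:6]/[C:9](c1ccccc1)=[CH:4]/Oc1ccccc1`?

The reactant holds a four-membered ring of these four atoms. C7 carries the carbonyl oxygen, C6 one hydrogen, C9 the phenyl group, and C4 one hydrogen and the phenoxy group. In the product the ring is gone: the chain runs from the oxygen through C7, C6 and C9 to C4, and each substituent stays on its own carbon. C7-C4 breaks, and no new bond forms between atoms that were apart. The other ring bonds stay, with their drawn orders changed: C7-C6 rises to a double bond, C9-C4 rises to a double bond, and C6-C9 drops to a single bond.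

As drawn, from left to right, this step is an electrocyclic ring opening of a cyclobutenone to a vinylketene.

On which structures do the energies of this step rest? The saddle point and the minima on both sides were optimised at B3LYP-D3(BJ)/def2-SVP, and every other level here is a single point on those geometries. The level is B3LYP-D3(BJ)/def2-SVP in the gas phase and the energies are given in electronic energy, unless something else is named; a barrier is counted from the reactant at its lowest located minimum.

Two things stay open. How far does the barrier of this one saddle point differ from level to level, and what does each level make of the energy between the two sides?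

Take the barrier, and the shifts from the geometry's own level. Two of the other levels share its functional and carry another basis set.

Set against B3LYP-D3(BJ)/def2-SVP, B3LYP-D3(BJ)/6-31G(d)//B3LYP-D3(BJ)/def2-SVP moves the barrier, counted from the reactant at its lowest located minimum, by 0.2 kcal/mol, which counts as about the same, both in electronic energy in the gas phase. Set against B3LYP-D3(BJ)/def2-SVP, B3LYP-D3(BJ)/def2-TZVP//B3LYP-D3(BJ)/def2-SVP lowers the barrier, counted from the reactant at its lowest located minimum, by 1.2 kcal/mol, both in electronic energy in the gas phase.

The remaining two levels carry other functionals.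

Set against B3LYP-D3(BJ)/def2-SVP, M06-2X/6-31G(d)//B3LYP-D3(BJ)/def2-SVP raises the barrier, counted from the reactant at its lowest located minimum, by 4.2 kcal/mol, both in electronic energy in the gas phase. Set against B3LYP-D3(BJ)/def2-SVP, PBE0-D3(BJ)/def2-TZVP//B3LYP-D3(BJ)/def2-SVP raises the barrier, counted from the reactant at its lowest located minimum, by 1.6 kcal/mol, both in electronic energy in the gas phase.

And the barriers themselves, level by level? With the saddle point and the minima on both sides kept as optimised at B3LYP-D3(BJ)/def2-SVP, the barrier in electronic energy above the reactant at its lowest located minimum in the gas phase comes to 21.8 kcal/mol at B3LYP-D3(BJ)/def2-SVP, 22.0 kcal/mol at B3LYP-D3(BJ)/6-31G(d), 20.6 kcal/mol at B3LYP-D3(BJ)/def2-TZVP, 26.0 kcal/mol at M06-2X/6-31G(d) and 23.5 kcal/mol at PBE0-D3(BJ)/def2-TZVP.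

Now the two sides of the step, taken in the same order. The geometry's own level places them at a reaction energy in electronic energy between the separate, relaxed molecules of the two sides at B3LYP-D3(BJ)/def2-SVP in the gas phase that comes to 0.9 kcal/mol. The two single points with another basis set show a reaction energy in electronic energy between the separate, relaxed molecules of the two sides at B3LYP-D3(BJ)/6-31G(d)//B3LYP-D3(BJ)/def2-SVP in the gas phase that comes to 2.8 kcal/mol and a reaction energy in electronic energy between the separate, relaxed molecules of the two sides at B3LYP-D3(BJ)/def2-TZVP//B3LYP-D3(BJ)/def2-SVP in the gas phase that comes to -1.2 kcal/mol. The two with another functional show a reaction energy in electronic energy between the separate, relaxed molecules of the two sides at M06-2X/6-31G(d)//B3LYP-D3(BJ)/def2-SVP in the gas phase that comes to 3.3 kcal/mol and a reaction energy in electronic energy between the separate, relaxed molecules of the two sides at PBE0-D3(BJ)/def2-TZVP//B3LYP-D3(BJ)/def2-SVP in the gas phase that comes to 3.4 kcal/mol.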